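In the reaction `CC[C:3]([N-:9][N+:4]#[C:7]C)=[O:1]>>CC[c:3]1[n:9][n:4][c:7](C)[o:1]1`, the carbonyl carbon C3 carries an ethyl group and the doubly bonded oxygen O1, and it is joined to the formally negative nitrogen N9. N9 is bonded to the formally positive nitrogen N4, and N4 is triply bonded to C7, which bears a methyl group. O1 and C7 stand at the two ends of the chain O1, C3, N9, N4, C7, so the new bond C7-O1 closes a ring of five atoms. In the same step, C3-O1 drops to a single bond, N4-C7 drops to a double bond and N9-C3 rises to a double bond. As drawn, from left to right, this step is a ring closure of an N-acyl nitrile imine to a 1,3,4-oxadiazole.

How high is the saddle point on the way to the ring? And how many different numbers can that one saddle point carry as the kind of energy changes? The level is ωB97M-V/def2-TZVP//B3LYP-D3(BJ)/def2-SVP in the gas phase and the energies are given in electronic energy, unless something else is named; a barrier is counted from the reactant at its lowest located minimum. For the bare electronic energy, the calculation finds a 4.8 kcal/mol barrier in electronic energy above the reactant at its lowest located minimum at ωB97M-V/def2-TZVP//B3LYP-D3(BJ)/def2-SVP in the gas phase.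

Zero-point energy is the first term to bring in, and the ring closure then has a 4.6 kcal/mol barrier in electronic energy with zero-point energy above the reactant at its lowest located minimum at ωB97M-V/def2-TZVP//B3LYP-D3(BJ)/def2-SVP in the gas phase. Going from electronic energy to electronic energy with zero-point energy at B3LYP-D3(BJ)/def2-SVP in the gas phase moves the barrier, counted from the reactant at its lowest located minimum, by 0.2 kcal/mol, which counts as about the same. Enthalpy comes next, with a 3.9 kcal/mol barrier in enthalpy above the reactant at its lowest located minimum at ωB97M-V/def2-TZVP//B3LYP-D3(BJ)/def2-SVP in the gas phase. Going from electronic energy to enthalpy at B3LYP-D3(BJ)/def2-SVP in the gas phase moves the barrier, counted from the reactant at its lowest located minimum, by 0.9 kcal/mol, which counts as about the same. Free energy brings a 6.0 kcal/mol barrier in free energy (harmonic, 1 atm) above the reactant at its lowest located minimum at ωB97M-V/def2-TZVP//B3LYP-D3(BJ)/def2-SVP in the gas phase. Going from electronic energy to free energy (harmonic, 1 atm) at B3LYP-D3(BJ)/def2-SVP in the gas phase raises the barrier, counted from the reactant at its lowest located minimum, by 1.2 kcal/mol.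

The treatment of low modes after Grimme places the entropy of each vibration between that of a harmonic oscillator and that of a free rotor, closer to the rotor the softer the vibration, and it leaves zero-point energy and enthalpy harmonic. This treatment gives a 5.4 kcal/mol barrier in free energy (low modes after Grimme, 1 atm) above the reactant at its lowest located minimum at ωB97M-V/def2-TZVP//B3LYP-D3(BJ)/def2-SVP in the gas phase. Going from electronic energy to free energy (low modes after Grimme, 1 atm) at B3LYP-D3(BJ)/def2-SVP in the gas phase moves the barrier, counted from the reactant at its lowest located minimum, by 0.6 kcal/mol, which counts as about the same.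

The standard state is the remaining choice. A change of standard state brings a 6.0 kcal/mol barrier in free energy (harmonic, 1 M) above the reactant at its lowest located minimum at ωB97M-V/def2-TZVP//B3LYP-D3(BJ)/def2-SVP in the gas phase and, for the treated low modes, a 5.4 kcal/mol barrier in free energy (low modes after Grimme, 1 M) above the reactant at its lowest located minimum at ωB97M-V/def2-TZVP//B3LYP-D3(BJ)/def2-SVP in the gas phase. Going from electronic energy to free energy (harmonic, 1 M) at B3LYP-D3(BJ)/def2-SVP in the gas phase raises the barrier, counted from the reactant at its lowest located minimum, by 1.2 kcal/mol. Going from electronic energy to free energy (low modes after Grimme, 1 M) at B3LYP-D3(BJ)/def2-SVP in the gas phase moves the barrier, counted from the reactant at its lowest located minimum, by 0.6 kcal/mol, which counts as about the same.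

The step ends at the ring `CC[c:3]1[n:9][n:4][c:7](C)[o:1]1`, with the ethyl group on C3 and the methyl group on C7. The ring closure has a reaction energy in electronic energy between the minima at the two ends of the path at ωB97M-V/def2-TZVP//B3LYP-D3(BJ)/def2-SVP in the gas phase that comes to -40.9 kcal/mol. The same closure has a reaction energy in electronic energy between the minima at the two ends of the path at B3LYP-D3(BJ)/def2-SVP in the gas phase that comes to -32.1 kcal/mol.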